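A forecaster handed these two molecules would first ask which atoms have to meet. What must be known before anything else is the drawing itself: `C/[N+:7]([CH2-:8])=[CH:3]/C.C/[CH:4]=[CH:5]\CC#N>>C[N:7]1[CH2:8][C@@H:5](CC#N)[C@@H:4](C)[C@@H:3]1C`. The step drawn here, read from left to right, is a 1,3-dipolar cycloaddition of an azomethine ylide to an alkene. Partner A is `[CH2-:8]/[N+:7](C)=[CH:3]\C`, which bears C3, N7 and C8, and partner B is `C/[CH:4]=[CH:5]\CC#N`, which bears C4 and C5.

What can be read off the drawing? C3 and C8 are the two carbon ends of partner A, with N7 between them. N7 bears the formal positive charge and C8 the formal negative one. C3 carries a methyl group and C8 carries none. On partner B, C4 carries a methyl group and C5 a cyanomethyl group. The new bonds are C3-C4 and C8-C5, and a ring of five atoms closes.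

From here on the structures alone can supply only expectations. The forecaster reasoned that C8 should be the more nucleophilic end, since it bears no methyl group. It reasoned that C8 should therefore come closer to C5, and that C3 should stay clearly further from C4. The forecaster judged that the cyano group should withdraw only weakly from its place one methylene away from C5. It concluded that the electronic barrier should be moderate. It expected the loss of freedom on bringing two molecules together to add an entropic penalty in free energy. It expected an exothermic step with bonds still long at the saddle point, so the transition state should be early.

Each of those claims needs its number. How high is the climb, and what lies at the end of it? The terms of the answer come at the start: energies are given in free energy (harmonic, 1 M) at ωB97M-V/def2-TZVP//B3LYP-D3(BJ)/def2-SVP in the gas phase and a barrier is counted from the separated molecules, unless something else is named. Between the two ends of the step the calculation has a reaction energy that comes to -53.2 kcal/mol in free energy (harmonic, 1 M) between the separate, relaxed molecules of the two sides at ωB97M-V/def2-TZVP//B3LYP-D3(BJ)/def2-SVP in the gas phase. Does the answer for the climb depend on the method chosen? On the geometries optimised at B3LYP-D3(BJ)/def2-SVP, the saddle point's and those of the minima on both sides, the barrier in free energy (harmonic, 1 M) above the separated molecules in the gas phase comes to 11.6 kcal/mol at B3LYP-D3(BJ)/def2-SVP, 22.0 kcal/mol at B3LYP/6-31G(d), 13.8 kcal/mol at M06-2X/6-311+G(d,p), 10.8 kcal/mol at PBE0-D3(BJ)/def2-SVP and 15.9 kcal/mol at ωB97M-V/def2-TZVP. The blind forecast of 24.5 kcal/mol for the barrier in free energy (harmonic, 1 M) above the separated molecules at ωB97M-V/def2-TZVP//B3LYP-D3(BJ)/def2-SVP in the gas phase proved 8.6 kcal/mol too high.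

Is there any intermediate to look for along the way? The path has a single stage.

What, then, are the distances at that single saddle point? At the methyl-bearing end of partner A, the optimised structure has C3-C4 measuring 2.37 Å at the transition state. The forecast of 2.38 Å for C3-C4 proved 0.01 Å too long, which counts as a hit. At the other end of partner A, the same structure has C8-C5 measuring 2.50 Å. The forecast of 2.20 Å for C8-C5 proved 0.30 Å too short. For a yardstick, the finished ring has C3-C4 measuring 1.54 Å at the product end of the path and C8-C5 measuring 1.55 Å.

Distances alone say nothing about the electrons, and those have to be asked about too. By bond order is meant the Wiberg bond order in the IAO basis, by charge the IAO charge, at B3LYP-D3(BJ)/def2-SVP. Has charge passed between the partners? Partner A has given up 0.17 e of charge at the transition state, and partner B has taken up 0.17 e of charge at the transition state. At the bare end of partner A the calculation has C8 with a charge of -0.41 e at the reactant end of the path and C8 with a charge of -0.31 e at the transition state.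

What of the bonds themselves? The forming pair shows a bond order of 0.29 for C3-C4 and a bond order of 0.27 for C8-C5. Among the bonds already present, the saddle point has a bond order of 1.30 for C3-N7, a bond order of 1.60 for C4-C5 and a bond order of 1.33 for C8-N7.

One question remains: where on the path does this saddle point stand? C3-C4 stands at 28% of its change in bond order, and C8-C5 stands at 25% of its change in bond order. At the transition state, C3-C4 and C8-C5 are about equally far along. The two forming bonds have made 26% of their change in bond order on average at the transition state, with a synchronicity of 0.95 at the transition state. The blind forecast that the transition state would be early holds: the transition state is early.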